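How high is the barrier when this palladium alkyl hands a hydrogen to its metal? Here is the step: `[Pd+:3]<-1(<-[P:4](C(C)C)(C(C)C)CC[P:1]1(C(C)C)C(C)C)[C@H:5](C(OC)=O)[CH2:6]c1ccc(o1)-c1nc2sc(CN3CCC=CC3)cc2c(N)n1>>[PdH+:3]<-1<-2(<-[P:1](CC[P:4]1(C(C)C)C(C)C)(C(C)C)C(C)C)<-[CH:6](=[CH:5]2C(=O)OC)c1ccc(o1)-c1nc2c(c(n1)N)cc(CN1CCC=CC1)s2`

In kind, the step is a beta-hydride elimination at cationic palladium. An arrow in the drawing marks a ligand atom that lends electrons to the metal, and arrows from neighbouring carbons stand together for one side-on hold. A neural network potential named OrbMol v2 produced both geometries and energies. By the drawing, Pd3-H6 forms, and C6-H6 breaks; C6 joins Pd3 as part of the bound alkene. In the starting complex Pd3 carries bis(diisopropylphosphino)ethane. The alkyl sits on the metal through C5, which carries a methyl ester, and C6 next to it carries a furan ring. That furan runs on to a pyrimidine ring with an amine, fused to a thiophene ring, and a methylene on the thiophene leads to the nitrogen of a partly unsaturated ring. The drawing leaves it out, but at the start H6 and C6 are already held by Pd3, an agostic contact. The complex is a singly charged cation, computed without a counterion.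

The blind forecast had the drawing, the type of step and a note on the start, and no number. The forecaster reasoned that the start was already a strongly engaged cation, with the carbon-hydrogen bond stretched and no ligand needing to leave or turn into place, so the step came down to a short slide of H6 from C6 onto the metal and the barrier ought to be small. The chelating diphosphine was read as a strong donor that helped the metal accept a hydride, while a hydride ending opposite a phosphorus would cost some energy. The ester on C5 was taken to weaken and polarise the palladium-carbon bond, easing its conversion into an alkene hold. The product alkene was thought to gain stability from conjugation with the ester and the furan, and although an electron-poor alkene held less well to a cationic metal, the electron-rich furan on C6 compensated somewhat and also stabilised positive character at C6 in the saddle. The forecaster settled on a slightly uphill step with a small barrier and a fairly late saddle, with Pd3-H6 almost a full bond and C6-H6 well stretched.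

Hydrogen first. C6-H6 is 1.18 Å in the reactant form and 1.70 Å at the transition state. The guess for C6-H6 in the transition state, 1.55 Å, turned out 0.15 Å too short. Pd3-H6 is 1.59 Å at the saddle point and 1.57 Å in the product form. The guess of 1.62 Å for Pd3-H6 at the saddle proved 0.03 Å too long.

Then the rest of the frame. In the reactant form Pd3-C6 is 2.34 Å, at the transition state 2.27 Å. At the transition state Pd3-C5 is 2.16 Å; it is 2.06 Å in the reactant form and 2.28 Å in the product form. C5-C6 stands at 1.42 Å in the transition state, against 1.50 Å in the reactant form and 1.37 Å in the product form. Pd3-P4 goes from 2.25 Å in the reactant form to 2.33 Å in the transition state and to 2.37 Å in the product form. Pd3-P1 runs from 2.33 Å in the reactant form to 2.27 Å at the saddle point and to 2.24 Å in the product form. The angle P1-Pd3-H6 passes from 89° at the transition state to 78° in the product form. On Pd3, C5 lies opposite P1 at the start and the former H6 opposite P4 at the end, and no rearranged form was computed. The bound alkene ends with its two groups on opposite sides of the double bond.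

On to the energies. OrbMol v2 aims to copy ωB97M-V/def2-TZVPD, and a small network trained at that level on like steps corrected the electronic energies. The electronic energies contain no zero-point energy, and a hydrogen moves in this step. Values are gas-phase electronic energy, counted from the starting form. The path makes a climb of 9.9 kcal/mol to the saddle point. The path began from a single initial conformer. For the barrier the guess came to 5.0 kcal/mol, 4.9 kcal/mol too low. Counted from the start, the final form is 6.5 kcal/mol higher. The guess of 3.0 kcal/mol for the end minus the start lay 3.5 kcal/mol too low. The remaining steps of the cycle were left out.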